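`CO[c:7]1[cH:3][cH:1][cH:10]c(=O)[o:8]1.C[C:9]#[CH:5]>>CO[C@:7]12[CH:3]=[CH:1][C@H:10](C(=O)[O:8]1)[C:9](C)=[CH:5]2`

`CO[c:7]1[cH:3][cH:1][cH:10]c(=O)[o:8]1.FC(F)(F)[C:9]#[CH:5]>>CO[C@:7]12[CH:3]=[CH:1][C@H:10](C(=O)[O:8]1)[C:9](C(F)(F)F)=[CH:5]2`

The pair shown is made of two reactions of a single class: each time, from left to right as drawn, a Diels-Alder reaction of a 2-pyrone with an alkyne.

The single change between the two structures is the group on C9: the methyl member carries a methyl group there, the trifluoromethyl member a trifluoromethyl group. Two molecules stand on the left-hand side of each reaction. One is the same in both members, a pyrone. Its methoxy group sits on C7, the ring carbon bonded to O8. The other is a terminal alkyne, with a triple bond between C9 and C5 and a hydrogen on C5. One molecule stands on the right-hand side, a bicycle in which two bridgehead carbons are linked by three bridges of two atoms each. The bridgeheads are C7 and C10; the bridges are C3 with C1, C9 with C5, and O8 with the carbonyl carbon. Two bonds form, C10-C9 and C7-C5, and no bond breaks. C9-C5 drops to a double bond, C10-C1 and C3-C7 each drop to a single bond, and C1-C3 rises to a double bond. The changed group sits directly on C9, an atom whose bonds change. On the left-hand side, C9 holds the group and the triple bond to C5; on the right-hand side, it holds the group, the new bond to C10 and the double bond to C5.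

Both reaction energies are defined alike: the difference between the separate, relaxed molecules of the two sides, with the left-hand side subtracted; the four reaction energies are electronic energies, computed for the gas phase; reaction energies are ranked with their signs, the more negative being the lower, and not ranked at 1.0 kcal/mol or less apart; the structures of reactants and products were optimised once, at B3LYP-D3(BJ)/def2-SVP, and both levels use them.

The methyl member's reaction energy at B3LYP-D3(BJ)/def2-SVP amounts to -30.5 kcal/mol, the trifluoromethyl member's to -38.1 kcal/mol: a difference of 7.6 kcal/mol, and the trifluoromethyl member lies lower.

Taken at ωB97M-V/def2-TZVP, the reaction energy is -34.4 kcal/mol in the methyl member's case and -41.6 kcal/mol in the trifluoromethyl member's: the trifluoromethyl member is lower in reaction energy by 7.2 kcal/mol.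

Subtracting the methyl member's reaction energy from the trifluoromethyl member's gives the energy of a formal exchange: the trifluoromethyl member's reaction forwards, the methyl member's backwards.

From B3LYP-D3(BJ)/def2-SVP to ωB97M-V/def2-TZVP, -3.9 kcal/mol is the shift of the methyl member's reaction energy and -3.5 kcal/mol that of the trifluoromethyl member's: the difference goes from -7.6 kcal/mol to -7.2 kcal/mol, a change of 0.4 kcal/mol.

From 320 reactions of this class 550 pairs were formed and counted: by size, reaction energies shift by 2.0 kcal/mol in the median and differences change by 0.4 kcal/mol; eight in ten differences change by no more than 0.9 kcal/mol; of 430 pairs with a lower member at B3LYP-D3(BJ)/def2-SVP, that member is still the lower at ωB97M-V/def2-TZVP in 405, the other one in none, and the call is too close in 25; this pair was itself counted for the class.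

If a pair is a new one of this class, the difference at B3LYP-D3(BJ)/def2-SVP is kept as the estimate at ωB97M-V/def2-TZVP, with 0.9 kcal/mol either way covering eight cases out of ten; the ranking is kept in 405 of 430 ranked pairs; one reaction energy alone shifts by 2.0 kcal/mol in the median, at least double the 0.4 kcal/mol of a difference; the counts compare one setting with the other and give no verdict on either level.

Carried over unchanged, this pair's difference would be off by 0.4 kcal/mol, within the 0.9 kcal/mol allowed; the ranking is the same both times: the trifluoromethyl member lies lower at B3LYP-D3(BJ)/def2-SVP and at ωB97M-V/def2-TZVP.

How often such an estimate holds was counted on some computed cases of the class; for further cases it may hold less often.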